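On first sight of the structures the forecaster thought of a single cyclic arrangement across both molecules. I write the step down: `Clc1ccc([NH2+:9][BH3-:4])cc1.C1CC1[N:2]=[CH2:6]>>Clc1ccc([NH:9][BH2:4])cc1.C1CC1[NH:2][CH3:6]`. As drawn, from left to right, this step is a transfer of two hydrogens from an amine borane to an imine. Partner A is `[BH3-:4][NH2+:9]c1ccc(Cl)cc1`, which bears H4, H9, B4 and N9, and partner B is `[CH2:6]=[N:2]C1CC1`, which bears N2 and C6.

I read the drawing atom by atom. N9 carries the chlorophenyl ring, H9 and a formal plus charge. B4 is bonded to N9, carries H4 and has a formal minus charge. In partner B, C6 is a methylene end, joined by a double bond to N2. N2 carries the cyclopropyl ring. Two bonds form and two break. H9-N9 breaks. B4-H4 breaks. H9-N2 forms. H4-C6 forms. C6-N2 drops to a single bond. So H9 goes from nitrogen to nitrogen, and H4 goes from boron to carbon.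

Now the forecast. The forecaster reasoned that the chlorophenyl group would make H9 more acidic. It reasoned that the same ring would weaken the hydride power at boron. The forecaster expected the hydride transfer to carry the burden. The forecaster expected the free energy barrier to come chiefly from ordering two molecules into one ring. It expected B4-H4 to be stretched at the transition state and still intact. It expected H9-N2 to be still long there. The forecaster concluded that both bonds would stand roughly midway. The transition state should then lie central on the path.

I commit to those expectations and open the calculation. The saddle point comes with a single imaginary frequency of 1191i cm-1.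

I take the bond from boron to H4. The computed path opens with B4-H4 at 1.22 Å at the reactant end of the path. The optimised structure has B4-H4 at 1.30 Å at the transition state. The forecast of 1.40 Å for B4-H4 came out 0.10 Å too long, which counts as a hit.

Next I look at the bond that H9 makes with N2. The computed path closes with H9-N2 at 1.02 Å at the product end of the path. The saddle geometry shows H9-N2 at 1.25 Å at the transition state. The forecast of 1.33 Å for H9-N2 came out 0.08 Å too long, which counts as a hit.

Two bonds remain. The same geometry holds H9-N9 at 1.34 Å, against H9-N9 at 1.05 Å at the reactant end of the path. It also holds H4-C6 at 1.80 Å at the transition state, against H4-C6 at 1.11 Å at the product end of the path.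

I fix my terms: by bond order is meant the Wiberg bond order in the IAO basis, by charge the IAO charge, at B3LYP-D3(BJ)/def2-SVP. I take the two bonds at H9. H9-N2 stands at 47% of its change in bond order at the transition state, and H9-N9 stands at 48% of its change in bond order. The two bonds at H4 are next. H4-C6 stands at 20% of its change in bond order, and B4-H4 stands at 24% of its change in bond order. Between the heavy atoms, the calculation shows C6-N2 with a bond order of 1.59 and B4-N9 with a bond order of 0.89. Now the whole set. On average the four forming and breaking bonds stand at 35% of their change in bond order.

Where on the path does this point lie? The blind forecast that the transition state would be central does not hold: the transition state is early.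

Does the path break into parts? Along the path the bonds change in one stage. Which new bond comes up sooner? Along the path H9-N2 changes before H4-C6.

What moves in the imaginary mode? Of the stretching of the four forming and breaking bonds in the imaginary mode, H9-N9 makes up 50%. Of the stretching of the four forming and breaking bonds in the imaginary mode, H9-N2 makes up 40%.

Which way does charge drift between the partners? The gap from the HOMO of partner B to the LUMO of partner A at B3LYP-D3(BJ)/def2-SVP, 5.8 eV, is smaller than the gap from the HOMO of partner A to the LUMO of partner B at B3LYP-D3(BJ)/def2-SVP, 6.7 eV. Partner B has given up 0.11 e of charge at the transition state, and partner A has taken up 0.11 e of charge at the transition state.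

Last comes the energy, and I need my reference. The setting, unless another is named: free energy (low modes after Grimme, 1 M), ωB97M-V/def2-TZVP//B3LYP-D3(BJ)/def2-SVP, the gas phase, with a barrier measured from the separated molecules. For the step as written I get a reaction energy of -31.3 kcal/mol at ωB97M-V/def2-TZVP//B3LYP-D3(BJ)/def2-SVP in the gas phase, in free energy (low modes after Grimme, 1 M), between the separate, relaxed molecules of the two sides. The climb to the saddle point comes out as a barrier of 20.2 kcal/mol at ωB97M-V/def2-TZVP//B3LYP-D3(BJ)/def2-SVP in the gas phase, in free energy (low modes after Grimme, 1 M), above the separated molecules. The blind forecast of 22.0 kcal/mol for the barrier in free energy (low modes after Grimme, 1 M) above the separated molecules at ωB97M-V/def2-TZVP//B3LYP-D3(BJ)/def2-SVP in the gas phase came out 1.8 kcal/mol too high, which counts as a hit.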